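The bonds that change are read off the labelled reaction `[H]/N=[C:1](/[C:5](N)=[C:6](N)N)[CH2:8]C>>C[CH2:8][C:6](N)(N)[C:5](N)=[C:1]=N`. The reactant is an imine whose carbon carries an ethyl group and a triamino-substituted alkene; the product holds the ethyl group on the diamino carbon, next to a cumulated carbon-carbon-nitrogen unit. C8-C6 forms and C8-C1 breaks, and the reacting atoms make a ring of four atoms at the transition state.

In the order reactant end of the path, transition state, product end, the bonds that change have these Wiberg orders (IAO basis, at B3LYP-D3(BJ)/def2-SVP): C8-C6 0.00, 0.34, 0.97; C8-C1 0.99, 0.34, 0.00; C5-C1 1.13, 1.53, 1.72; C5-C6 1.48, 1.05, 0.93. For the methylene carbon of the ethyl group, which leaves the imine carbon for the diamino carbon, among the bonds that form or break the one furthest along at the transition state is C8-C1, which breaks, at 65% of its change in bond order; the one least far along is C8-C6, which forms, at 35%. The synchronicity at the transition state is 0.69: it is counted only over the bonds that form or break (C8-C6 and C8-C1), not over those that only change their order, and 1 would mean that all of them have gone through the same share of their change in bond order.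

Atom by atom, the IAO charge, at B3LYP-D3(BJ)/def2-SVP, in e at the reactant end of the path, the transition state, the product end: C8 -0.26, -0.39, -0.25; C1 0.14, 0.14, 0.10; C5 -0.07, -0.08, -0.04; C6 0.24, 0.30, 0.25. C8 is the methylene carbon of the migrating ethyl group, bonded to the methyl carbon throughout, and C8 is more negative at the transition state than at either end of the path: by 0.13 e than at the reactant end, by 0.14 e than at the product end. Signs left aside, there is more charge on the labelled atoms at the transition state than at the reactant end of the path or at the product end. Added up over the changing bonds that end at one atom, the Wiberg orders at the reactant end of the path, at the transition state and at the product end come to: C8 (C8-C6 and C8-C1): 0.99, 0.68, 0.97, lowest at the transition state. Where a labelled atom with two or more changing bonds is more negative at the transition state than at either end of the path, the sum of these bonds' orders is lowest at the transition state, by 0.10 or more against both ends, in 95 of every 100 such atoms in the steps computed for this set as this one was, neither lowest nor highest by that much in 5, and highest in 0; C8 belongs to the 95 with the lowest sum at the transition state.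

For the passage of the ethyl group from C1 to C6 across the four-membered ring, the calculation finds a barrier in electronic energy above the minimum at the reactant end of the path at ωB97M-V/def2-TZVP//B3LYP-D3(BJ)/def2-SVP in the gas phase that comes to 85.5 kcal/mol.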